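Which bonds have to be made and broken in `CC(=O)c1cccc([C:4]#[N+:8][S-:6])c1.C[CH:1]=[CH2:7]>>CC(=O)c1cccc([C:4]2=[N:8][S:6][C@H:1](C)[CH2:7]2)c1`? Two bonds form, C4-C7 and S6-C1. C7-C1 drops to a single bond, and C4-N8, drawn as a triple bond on the left, stands as a double bond on the right. No bond breaks outright. S6 ends up joined to C1, the carbon that bears the methyl group, and C4 ends up joined to C7, the methylene end. The product carries a five-membered ring with one nitrogen and one sulfur in it, and the ketone group on the benzene ring comes through untouched.

The step drawn here, read from left to right, is a 1,3-dipolar cycloaddition of a nitrile sulfide to an alkene.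

A synthetic chemist wants one number for how hard a step is, yet a calculation can offer several for the same saddle point. How high is the barrier as a bare electronic energy? Where does it stand once vibrations and temperature are brought in? And how far does it move when the same geometries are handed to other methods?

First the ground rules: barriers are counted from the separated molecules; unless something else is named they are given in electronic energy, in the gas phase, at ωB97M-V/def2-TZVP//B3LYP-D3(BJ)/def2-SVP. On that count the two molecules reach the saddle point over a 9.1 kcal/mol barrier in electronic energy above the separated molecules at ωB97M-V/def2-TZVP//B3LYP-D3(BJ)/def2-SVP in the gas phase.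

Zero-point energy is the vibrational energy that a molecule holds even in its lowest state. With that term included, the same saddle point carries a 10.2 kcal/mol barrier in electronic energy with zero-point energy above the separated molecules at ωB97M-V/def2-TZVP//B3LYP-D3(BJ)/def2-SVP in the gas phase. Enthalpy comes next, and the step carries a 9.7 kcal/mol barrier in enthalpy above the separated molecules at ωB97M-V/def2-TZVP//B3LYP-D3(BJ)/def2-SVP in the gas phase. Going from electronic energy to enthalpy at B3LYP-D3(BJ)/def2-SVP in the gas phase moves the barrier, counted from the separated molecules, by 0.6 kcal/mol, which counts as about the same.

Free energy puts a new figure on the same saddle point, a 22.2 kcal/mol barrier in free energy (harmonic, 1 atm) above the separated molecules at ωB97M-V/def2-TZVP//B3LYP-D3(BJ)/def2-SVP in the gas phase. Going from electronic energy to free energy (harmonic, 1 atm) at B3LYP-D3(BJ)/def2-SVP in the gas phase raises the barrier, counted from the separated molecules, by 13.1 kcal/mol. Then the low modes get their own treatment, and the step has a 22.8 kcal/mol barrier in free energy (low modes after Grimme, 1 atm) above the separated molecules at ωB97M-V/def2-TZVP//B3LYP-D3(BJ)/def2-SVP in the gas phase. Going from electronic energy to free energy (low modes after Grimme, 1 atm) at B3LYP-D3(BJ)/def2-SVP in the gas phase raises the barrier, counted from the separated molecules, by 13.7 kcal/mol. Now the standard state changes, and the step has a 20.3 kcal/mol barrier in free energy (harmonic, 1 M) above the separated molecules at ωB97M-V/def2-TZVP//B3LYP-D3(BJ)/def2-SVP in the gas phase. Going from electronic energy to free energy (harmonic, 1 M) at B3LYP-D3(BJ)/def2-SVP in the gas phase raises the barrier, counted from the separated molecules, by 11.2 kcal/mol. With both changes in place, the step has a 20.9 kcal/mol barrier in free energy (low modes after Grimme, 1 M) above the separated molecules at ωB97M-V/def2-TZVP//B3LYP-D3(BJ)/def2-SVP in the gas phase. Going from electronic energy to free energy (low modes after Grimme, 1 M) at B3LYP-D3(BJ)/def2-SVP in the gas phase raises the barrier, counted from the separated molecules, by 11.8 kcal/mol.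

Now the structures stay put and only the method changes. On the geometries optimised at B3LYP-D3(BJ)/def2-SVP, the saddle point's and those of the minima on both sides, the barrier in electronic energy above the separated molecules in the gas phase comes to 4.5 kcal/mol at B3LYP-D3(BJ)/def2-SVP, 6.9 kcal/mol at B3LYP-D3(BJ)/def2-TZVP, 4.0 kcal/mol at PBE0-D3(BJ)/def2-SVP, 8.2 kcal/mol at ωB97X-D/def2-SVP and 9.1 kcal/mol at ωB97M-V/def2-TZVP. Each method can also be held against the level that produced the geometries. Changing the basis set alone, in electronic energy in the gas phase, the change from B3LYP-D3(BJ)/def2-SVP to B3LYP-D3(BJ)/def2-TZVP//B3LYP-D3(BJ)/def2-SVP raises the barrier, counted from the separated molecules, by 2.4 kcal/mol. Changing the functional, in electronic energy in the gas phase, the change from B3LYP-D3(BJ)/def2-SVP to PBE0-D3(BJ)/def2-SVP//B3LYP-D3(BJ)/def2-SVP moves the barrier, counted from the separated molecules, by 0.5 kcal/mol, which counts as about the same. With a third functional, in electronic energy in the gas phase, the change from B3LYP-D3(BJ)/def2-SVP to ωB97X-D/def2-SVP//B3LYP-D3(BJ)/def2-SVP raises the barrier, counted from the separated molecules, by 3.7 kcal/mol.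

That leaves the ring product at the end of the path. The step has a reaction energy of -39.8 kcal/mol in electronic energy between the minima at the two ends of the path at B3LYP-D3(BJ)/def2-SVP in the gas phase. The same step has a reaction energy of -48.8 kcal/mol in electronic energy between the minima at the two ends of the path at ωB97M-V/def2-TZVP//B3LYP-D3(BJ)/def2-SVP in the gas phase.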